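B: At the transition state of this step, which carbon-nitrogen bond has come further, the one being made or the one being lost?

A: Start from the drawing: `COc1ccc(/[CH:5]=[CH:7]/[CH2:1][N:4]=[N+:3]=[N-:8])cc1>>COc1ccc([C@H:5]([CH:7]=[CH2:1])[N:8]=[N+:3]=[N-:4])cc1`

A: The step drawn here, read from left to right, is a [3,3]-sigmatropic shift of an allylic azide (Winstein rearrangement).

B: Which bonds have to change?

A: N8-C5 forms and N4-C1 breaks. The azide keeps its three nitrogens in a row, with N3 in the middle, but it is now attached through its other end. In the chain, C7-C5 drops to a single bond and C1-C7 rises to a double bond.

B: What sits on the reacting atoms?

A: C5 carries one hydrogen and the benzene ring with the methoxy group opposite. C7 carries one hydrogen, and C1 starts as a methylene group attached to N4.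

B: Is there an intermediate between the two ends, and which of the two carbon-nitrogen bonds moves off the mark?

A: Along the path the bonds change in one stage. As for the sequence, along the path N4-C1 changes before N8-C5.

B: How long are those bonds at the saddle point?

A: The optimised structure has lengths of 2.17 Å for N8-C5 and 2.29 Å for N4-C1 at the transition state. The path also has N4-C1 measuring 1.48 Å at the reactant end of the path and N8-C5 measuring 1.48 Å at the product end of the path.

B: Does the shorter of the two distances at the saddle point belong to the bond that has come further? Distances alone leave that open.

A: Here the charges are IAO charges and the bond orders are of Wiberg's kind, in the IAO basis, at B3LYP-D3(BJ)/def2-SVP. The saddle point has an N8-C5 bond order of 0.32 at the transition state and an N4-C1 bond order of 0.25. In terms of progress, N8-C5 has covered 34% of the way to its product bond order, and N4-C1 has covered 74% of the way to its product bond order. At the transition state, N4-C1 is further along than N8-C5.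

B: And the position of the saddle point between the two ends?

A: On average the two forming and breaking bonds stand at 54% of their change in bond order at the transition state, and this is a central transition state.

B: What do the bonds inside the chain and the azide look like there?

A: The carbon chain has a C1-C7 bond order of 1.59 at the transition state and a C7-C5 bond order of 1.35. The azide has an N4-N3 bond order of 1.95 and an N3-N8 bond order of 1.88.

B: With a ring on C5 and an azide leaving C1, where does the charge go?

A: The incoming nitrogen has a charge of -0.19 e on N8 at the reactant end of the path, and the saddle point gives a charge of -0.34 e on N8 at the transition state. On the carbon side there is a charge of -0.12 e on C5 at the reactant end of the path, and the saddle point gives a charge of -0.02 e on C5 at the transition state.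

B: Does the motion across the saddle point involve both bonds?

A: The structure has a single imaginary frequency of 247i cm-1. Of that motion, of the stretching of the two forming and breaking bonds in the imaginary mode, N8-C5 makes up 42%.

B: How high is the climb?

A: Energies are given in electronic energy at ωB97M-V/def2-TZVP//B3LYP-D3(BJ)/def2-SVP in the gas phase, unless something else is named, and a barrier is counted from the minimum at the reactant end of the path. The climb comes out as a barrier in electronic energy above the minimum at the reactant end of the path at ωB97M-V/def2-TZVP//B3LYP-D3(BJ)/def2-SVP in the gas phase that comes to 27.6 kcal/mol.

B: Where does the step end?

A: The path closes with a reaction energy in electronic energy between the minima at the two ends of the path at ωB97M-V/def2-TZVP//B3LYP-D3(BJ)/def2-SVP in the gas phase that comes to 3.1 kcal/mol.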